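The step as drawn: `C1CC(C)CCN1c1nc(C(F)(F)F)ccc1CNC(=O)[C@H](c1c[c:3]c(c(c1)F)N(C[CH:4]=[CH2:1])C(=O)c1ccccc1)C>>[C@@H:4]1([c:3]2cc(cc(F)c2N(C(c2ccccc2)=O)C1)[C@@H](C(NCc1ccc(C(F)(F)F)nc1N1CCC(C)CC1)=O)C)[CH2:1]`

C3 is the aromatic carbon with the unpaired electron, and the ring carbon next to it carries the amide nitrogen. That nitrogen bears a benzoyl group and the allyl chain. A methylene links the nitrogen to C4, and C4 is double-bonded to the terminal C1. The other ring carbon next to the nitrogen-bearing one holds a fluorine, and the side chain with the second amide stands para to the nitrogen.

As drawn, the step is a closure of a five-membered ring by an aryl radical on an allyl group.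

Bookkeeping from the drawing: one bond forms, C4-C3, and nothing has to break. C1-C4 drops to a single bond. In the product, C1 is a methylene carrying the unpaired electron, and it sits outside the new ring, which holds the nitrogen, its methylene and two carbons of the aromatic ring along with C4.

Open questions: how long is the forming bond at the saddle point, and what does C1-C4 look like there? How high is the barrier? Where does the step finish?

Geometry comes first. The saddle point has C4-C3 of length 2.33 Å in the transition structure and C1-C4 at 1.34 Å at the transition state. Beside those two lengths, keep these for reference: C1-C4 at 1.32 Å at the path's reactant end, C1-C4 at 1.48 Å at the path's end and C4-C3 at 1.52 Å in the path's last minimum.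

Now for the energies: the scale is gas-phase electronic energy, from the path's first minimum. Both energies and geometries rest on a neural network potential, OrbMol v2.

So how high is the climb? The calculation gives a barrier of 2.7 kcal/mol. And for the step as a whole, note a -34.9 kcal/mol reaction energy between the minima at either end. One starting conformer underlies the barrier. The potential approximates ωB97M-V in def2-TZVPD.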